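Question: trace the step `CC(C)/[CH:2]=[S+:5]/[O-:6].C[C:9](C)=[CH2:8]>>CC(C)[C@H:2]1[S:5][O:6][CH2:8][C:9]1(C)C` along its path from the reactant end to the product end, and state which bonds change, where the transition state lies and how the new bonds relate to each other.

Answer: the bonds change in a ring of five atoms, C2, S5, O6, C8 and C9. Three of these come from the sulfine `CC(C)/[CH:2]=[S+:5]/[O-:6]`. C2 carries one hydrogen and an isopropyl group and is double-bonded to S5, S5 carries the formal positive charge, and O6, bonded to S5, carries the formal negative charge. The other two come from the alkene `[CH2:8]=[C:9](C)C`, in which C8 is a methylene end, C9 bears two methyl groups, and a double bond joins them. The ends of the three-atom chain are C2 and O6, and the product `CC(C)[C@H:2]1[S:5][O:6][CH2:8][C:9]1(C)C` shows which carbon goes to which end: C2 is bonded to C9, and O6 is bonded to C8. Two bonds form, C2-C9 and O6-C8. C2-S5 drops to a single bond, and C9-C8 drops to a single bond. The drawn product has a five-membered ring and carries no formal charges.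

The step drawn here, read from left to right, is a 1,3-dipolar cycloaddition of a sulfine (a thiocarbonyl oxide) to an alkene.

The path comes next, and two conventions go with it. What follows is electronic energy at B3LYP-D3(BJ)/def2-SVP in the gas phase wherever nothing else is named, with each barrier counted from the complex of the two partners. By bond order is meant the Wiberg bond order in the IAO basis.

Where on the path does the transition state lie? The transition state lies at 48% of the stretch of the path in which the bonds change. How far have the bond changes come there? Judged by how far the bond changes have come at the transition state, 38% on average (under 40% early, over 60% late), the transition state is early; the per cent of the stretch says where it lies on the way, which is another measure. How high does the saddle point stand? The calculation gives a 19.2 kcal/mol barrier in electronic energy above the complex of the two partners at B3LYP-D3(BJ)/def2-SVP in the gas phase. Beside it stands a 27.7 kcal/mol barrier in electronic energy above the complex of the two partners at ωB97M-V/def2-TZVP//B3LYP-D3(BJ)/def2-SVP in the gas phase.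

The atoms to look at next are C2 with C9 and O6 with C8. 49% into the stretch of the path in which the bonds change, the electronic energy at B3LYP-D3(BJ)/def2-SVP in the gas phase stands at 19.2 kcal/mol above the complex of the two partners; C2-C9 is 2.25 Å long (bond order 0.39), O6-C8 is 2.08 Å long (0.39). Do C2-C9 and O6-C8 change together or one after the other? Along the path C2-C9 and O6-C8 change together. Along the path the bonds change in one stage. Which of the two new bonds has come further at the transition state? C2-C9 and O6-C8 are about equally far along at the transition state. At what point of the stretch does each reach half of its change? C2-C9 reaches half of its change at 56% of the stretch of the path in which the bonds change, and O6-C8 reaches half of its change at 56% of that stretch.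

Beyond the transition state, C2 with C9 and O6 with C8 are the pairs to look at once more. 98% into the stretch of the path in which the bonds change, the electronic energy at B3LYP-D3(BJ)/def2-SVP in the gas phase stands at 19.6 kcal/mol below the complex of the two partners; C2-C9 is 1.73 Å long (bond order 0.90), O6-C8 is 1.54 Å long (0.92). The point at 98% of that stretch is not the path's end: its energy stands 10.8 kcal/mol above the minimum at the product end of the path. Overall, the step shows a reaction energy of -30.4 kcal/mol in electronic energy between the minima at the two ends of the path at B3LYP-D3(BJ)/def2-SVP in the gas phase. A basis as small as def2-SVP describes oxidised sulfur poorly. B3LYP-D3(BJ)/def2-SVP puts this step's reaction energy too low: on the same geometries ωB97M-V/def2-TZVP gives -25.7 kcal/mol.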